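`C[C:8](=[O:7])[C:1](C(F)(F)F)=[C:10]=[O:5].C[C:9]#[CH:2]>>C[c:8]1[o:7][c:9](C)[cH:2][c:10](=[O:5])[c:1]1C(F)(F)F`

`COC[C:1](=[C:10]=[O:5])[C:8](C)=[O:7].C[C:9]#[CH:2]>>COC[c:1]1[c:10](=[O:5])[cH:2][c:9](C)[o:7][c:8]1C`

Each of the two reactions drawn here, read from left to right, is a [4+2] cycloaddition of an alpha-oxoketene with an alkyne to a 4H-pyran-4-one.

One thing changes between the two structures: the group on C1, a trifluoromethyl group in the trifluoromethyl member and a methoxymethyl group in the methoxymethyl member. In both members, C1 of the alpha-oxoketene carries two further units: the ketene end, with C10 double-bonded to O5, and an acetyl group, with C8 double-bonded to O7. The partner in both is propyne, with the methyl group on C9 and the hydrogen on C2. Two bonds form, O7-C9 and C10-C2, and none breaks as drawn. O7-C8 drops to a single bond, and C1-C10 drops to a single bond. C8-C1 rises to a double bond. The triple bond C9-C2 becomes a double bond. The changed group sits on C1, which takes part in neither new bond, and C1 stands next to C10, one end of the new C10-C2 bond. Each product is a six-membered pyranone ring. In it, O7 is the ring oxygen, O5 is the carbonyl oxygen on C10, C8 and C9 each bear a methyl group, C2 keeps its hydrogen, and C1 keeps the changed group.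

The zero of both barriers is the separated molecules; the level and the medium stay the same throughout: B3LYP-D3(BJ)/def2-SVP, in the gas phase; gaps of 1.0 kcal/mol or less are left uncalled; both kinds of energy rest on the geometries computed at B3LYP-D3(BJ)/def2-SVP, and the harmonic frequencies are computed there too; 298.15 K and 1 atm, ideal gas, are the conditions of the free energies; from two separated molecules a barrier in free energy also counts the free motion that is lost when the two move as one at the saddle point, which the electronic energy leaves out.

The trifluoromethyl member comes to a barrier of 12.0 kcal/mol in electronic energy, the methoxymethyl member to one of 13.4 kcal/mol; between the two lies a gap of 1.4 kcal/mol, the trifluoromethyl member being the lower.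

In free energy, the trifluoromethyl member has a barrier of 24.3 kcal/mol and the methoxymethyl member one of 26.4 kcal/mol; the gap is 2.1 kcal/mol, and the lower barrier is the trifluoromethyl member's.

The change from electronic energy to free energy moves the trifluoromethyl member's barrier by +12.3 kcal/mol and the methoxymethyl member's by +13.0 kcal/mol: the gap (the methoxymethyl member's barrier less the trifluoromethyl member's) goes from +1.4 kcal/mol to +2.1 kcal/mol and so moves by 0.7 kcal/mol.

Over 301 counted pairs, made of 218 reactions of this class, by size, the median move is 12.7 kcal/mol for a barrier and 0.5 kcal/mol for a gap, and eight gaps of ten move by 0.8 kcal/mol or less; of the 196 pairs with a called gap in electronic energy the order is the same in free energy for 170, the other way round for none and too close to call for 26; this pair is one of those counted.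

Should a further pair of this class come up, take the gap in electronic energy as the estimate of the gap in free energy, usually to within 0.8 kcal/mol; against a gap's 0.5 kcal/mol, a barrier's own median move is 12.7 kcal/mol: twice as much or more; the 0.8 kcal/mol comes from the spread of the gaps' moves and says nothing of the error of the harmonic treatment.

This pair's own move of the gap, 0.7 kcal/mol, lies within the 0.8 kcal/mol that covers eight cases of ten; the trifluoromethyl member has the lower barrier in electronic energy and in free energy alike: the order holds.

How often such an estimate holds was counted on some computed cases of the class; for further cases it may hold less often.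

Outside that comparison, on the same geometries, the more reliable ωB97M-V/def2-TZVP gives electronic barriers of 19.1 kcal/mol for the trifluoromethyl member and 20.3 kcal/mol for the methoxymethyl member.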